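The forecaster had the two drawn structures, the list of bonds that change, and the method and medium to be used. It had no energy, no length and no optimised geometry to lean on. What the drawings show is simple enough: partner A is `C[S-:8]`, which bears S8, and partner B is `[CH3:5][Br:3]`, which bears Br3 and C5. The whole change is `C[S-:8].[CH3:5][Br:3]>>C[S:8][CH3:5].[Br-:3]`. The sulfur carries a formal negative charge and one methyl group. C5 is a methyl carbon with three hydrogens and one bromine. In the products the negative charge stands on bromine, and sulfur has two methyl groups. The S8-C5 bond forms and the C5-Br3 bond breaks.

From these drawings the forecaster pictured the sulfur coming in at C5 opposite the bromine. It reasoned that the thiolate, with its charge on a large and polarizable atom, should be a very good nucleophile toward a methyl carbon. It thought that bromide should leave readily, since its bond to carbon was thought to be long and weak. The forecaster argued that counting from the complex of the two partners would leave the complexation energy out of the barrier, and that some loss of solvent stabilisation of the anion on the way up would add a bit back. On the look of the saddle point, the forecaster reasoned that a strong carbon-sulfur bond would replace a weaker carbon-bromine bond and that the charge would end on the more stable anion, so it expected a strong release of energy and an early transition state. It expected the breaking bond to be stretched only somewhat beyond its normal length and the forming bond to be still well beyond its final length. It also reasoned that both distances should be long in absolute terms, since sulfur and bromine are both large atoms.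

Now to the calculation, geometry before energy. The saddle point found for this step has a single imaginary frequency of 399i cm-1, and the three reacting atoms make an angle S8-C5-Br3 of 176° at the transition state. For reference on the forming bond, the finished sulfide has S8-C5 at 1.82 Å at the product end of the path. The optimised saddle point has S8-C5 at 2.70 Å at the transition state. On that distance, the forecast of 2.52 Å for S8-C5 was 0.18 Å too short. The leaving-group bond starts with C5-Br3 at 1.97 Å at the reactant end of the path. In the same saddle-point structure the calculation finds C5-Br3 at 2.29 Å at the transition state. The forecast of 2.42 Å for C5-Br3 was 0.13 Å too long, which counts as a hit.

Lengths are one way to ask how far the change has come, and bond orders are another. A word on definitions: the bond orders are of Wiberg's kind, in the IAO basis and the charges are IAO charges, at B3LYP-D3(BJ)/ma-def2-SVP (with p functions on hydrogen). By that count the structure shows an S8-C5 bond order of 0.33 at the transition state and a C5-Br3 bond order of 0.62. Set against the whole change of each bond, the two forming and breaking bonds have made 35% of their change in bond order on average. Charge has moved across as well: partner A has given up 0.27 e of charge at the transition state. As to where the saddle point lies along the way, the blind forecast that the transition state would be early holds: this is an early transition state.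

That leaves the energies, and their convention comes with them: energies are given in electronic energy at ωB97M-V/def2-TZVP//B3LYP-D3(BJ)/ma-def2-SVP (with p functions on hydrogen) in a conductor-like polarizable continuum model of acetonitrile, unless something else is named, and a barrier is counted from the complex of the two partners; the geometries were optimised in that medium too. From one end of the path to the other the calculation gives a reaction energy of -40.2 kcal/mol in electronic energy between the minima at the two ends of the path at ωB97M-V/def2-TZVP//B3LYP-D3(BJ)/ma-def2-SVP (with p functions on hydrogen) in a conductor-like polarizable continuum model of acetonitrile. What it costs to bring each partner into shape can be asked separately, and here the electronic distortion energy of partner B at B3LYP-D3(BJ)/ma-def2-SVP (with p functions on hydrogen) in a conductor-like polarizable continuum model of acetonitrile, 11.1 kcal/mol, is larger than that of partner A, 0.0 kcal/mol. Against that cost stands an electronic interaction energy of -7.2 kcal/mol between the two distorted partners at the transition state at B3LYP-D3(BJ)/ma-def2-SVP (with p functions on hydrogen) in a conductor-like polarizable continuum model of acetonitrile. The climb itself comes out as a 9.4 kcal/mol barrier in electronic energy above the complex of the two partners at ωB97M-V/def2-TZVP//B3LYP-D3(BJ)/ma-def2-SVP (with p functions on hydrogen) in a conductor-like polarizable continuum model of acetonitrile. For this last item, the blind forecast of 12.0 kcal/mol for the barrier in electronic energy above the complex of the two partners at ωB97M-V/def2-TZVP//B3LYP-D3(BJ)/ma-def2-SVP (with p functions on hydrogen) in a conductor-like polarizable continuum model of acetonitrile was 2.6 kcal/mol too high.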